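A: The forecaster saw only the drawn structures, the two bonds that change, and the level and medium asked about. It saw no number of the calculation. The reactant is `C=[CH:2][N+:3](=C)/C(O)=[C-:7]/C`, the product `C=[CH:2]/[C:7](C)=C(/O)[N:3]=C`.

B: Read the reactant for me.

A: N3 has a formal positive charge. It is doubly bonded to a methylene group and singly bonded to the vinyl carbon C2 and to the carbon that holds the hydroxyl group. That carbon is joined to C7, which has the formal negative charge and a methyl group. C2-N3 breaks and C7-C2 forms, so the vinyl group moves from nitrogen to carbon. In the product no formal charge is left.

B: What did the forecaster make of that?

A: The forecaster pictured the migrating carbon bridging both ends at the transition state. It reasoned that the driving force should be large, since the charge separation would disappear in the neutral product. The forecaster thought the vinyl group would migrate readily, so that stretching the bond to nitrogen should cost less than otherwise.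

B: Yet it did not go for an easy step?

A: The forecaster argued that such a migration would still demand considerable stretching of a strong bond to nitrogen. It therefore expected a barrier that could be overcome but would not be trivial. Both bonds were expected to be long at the transition state, the forming one somewhat the longer. The forecaster judged that the driving force would be offset by the geometric demand of bridging, so that the transition state should be central.

B: Then the geometry. Where does the new bond stand at the saddle point?

A: The optimised saddle point has a single imaginary frequency of 364i cm-1 and shows C7-C2 at 1.96 Å at the transition state. The forecast of 2.20 Å for C7-C2 was 0.24 Å too long.

B: And the bond to nitrogen?

A: It starts with C2-N3 at 1.44 Å at the reactant end of the path. At the saddle point the structure has C2-N3 at 1.54 Å at the transition state. On this length, the forecast of 2.05 Å for C2-N3 was 0.51 Å too long.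

B: What does the imaginary mode consist of?

A: In that mode C7-C2 makes up 91% of the stretching of the two forming and breaking bonds in the imaginary mode.

B: Lengths are one gauge. What do the bond orders say?

A: A convention comes here: the charges are IAO charges and the bond orders are of Wiberg's kind, in the IAO basis, at B3LYP-D3(BJ)/def2-SVP. The analysis yields a C7-C2 bond order of 0.49 at the transition state and a C2-N3 bond order of 0.82. As progress, C7-C2 has made 42% of its change in bond order, and C2-N3 has made 19% of its change in bond order.

B: And averaged over both?

A: The two forming and breaking bonds have made 30% of their change in bond order on average. As to the position of the saddle point, the blind forecast that the transition state would be central does not hold: the saddle point is early.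

B: Now the energies. Under which convention?

A: Throughout, energies are given in electronic energy at M06-2X/def2-TZVP//B3LYP-D3(BJ)/def2-SVP in the gas phase, unless something else is named, and a barrier is counted from the minimum at the reactant end of the path. Across the step the calculation finds a -67.2 kcal/mol reaction energy in electronic energy between the minima at the two ends of the path at M06-2X/def2-TZVP//B3LYP-D3(BJ)/def2-SVP in the gas phase.

B: How high is the climb?

A: The computed climb is a 14.7 kcal/mol barrier in electronic energy above the minimum at the reactant end of the path at M06-2X/def2-TZVP//B3LYP-D3(BJ)/def2-SVP in the gas phase. The blind forecast of 24.0 kcal/mol for the barrier in electronic energy above the minimum at the reactant end of the path at M06-2X/def2-TZVP//B3LYP-D3(BJ)/def2-SVP in the gas phase was 9.3 kcal/mol too high.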